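`CC(=O)[N-:9][N+:4](C)=[CH2:5].O=C[CH:6]=[CH2:8]`

Which bonds have to be made between C5, C6, N9 and C8, and which broken? Read them off the drawing: `CC(=O)[N-:9][N+:4](C)=[CH2:5].O=C[CH:6]=[CH2:8]>>CC(=O)[N:9]1[N:4](C)[CH2:5][C@H:6](C=O)[CH2:8]1`. As drawn, from left to right, this step is a 1,3-dipolar cycloaddition of an azomethine imine to an alkene.

On the left you have two molecules. The dipole is a chain of three atoms: C5, a methylene end, is double-bonded to N4; N4 carries a methyl group and the positive charge; N9, bonded to N4, carries the negative charge and an acetyl group. The alkene partner is a three-carbon aldehyde: C6 carries the formyl group and one hydrogen, and C8 is its methylene end. What is new on the right? C5-C6 forms, and N9-C8 forms. What is gone? No two atoms lose their link outright: C5-N4 drops to a single bond, and C6-C8 drops to a single bond. What do you get? One neutral molecule, with a five-membered ring of N9, N4, C5, C6 and C8. Both formal charges are gone. C5 and C8 are now ring methylene groups, and C6, the ring carbon with the formyl group, is a stereocentre, drawn as one configuration.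

One set of geometries, optimised at B3LYP-D3(BJ)/def2-SVP, serves both levels; the energies are electronic, in the gas phase; a reaction energy is the difference between the separate, relaxed molecules of the two sides. This step's reaction energy is -44.8 kcal/mol at B3LYP-D3(BJ)/def2-SVP and -36.1 kcal/mol at B3LYP-D3(BJ)/def2-TZVP; that is a shift of +8.7 kcal/mol. Within the class, over 238 counted steps, the median shift is +8.8 kcal/mol, with eight of ten between +8.0 kcal/mol and +10.1 kcal/mol; this step is among those counted and lies inside that span. For a further step in this class, the reaction energy at B3LYP-D3(BJ)/def2-TZVP is estimated as the one at B3LYP-D3(BJ)/def2-SVP plus 8.8 kcal/mol; the margin is 1.3 kcal/mol, that span's farthest reach from its median; it is the shift's spread that the margin measures: how near either level comes to the true value is another matter. On this step: -44.8 kcal/mol plus 8.8 kcal/mol gives -36.0 kcal/mol, where B3LYP-D3(BJ)/def2-TZVP gives -36.1 kcal/mol, a gap of 0.1 kcal/mol, inside the margin.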